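I start with the two molecules as drawn. The diene is `[CH2:3]=[CH:9]/[CH:1]=[CH:6]/Cl`. Its four carbons run C6, C1, C9, C3, and the chlorine sits on C6. C3 is a plain methylene end. The dienophile is `[CH2:4]=[C:8](CO)C(=O)OC`. C8 carries the methyl ester group and the hydroxymethyl group. C4 is its methylene end.

Now the bonds. C3-C8 forms and C6-C4 forms. C3-C9, C1-C6 and C8-C4 each drop to a single bond. C9-C1 rises to a double bond. The product `COC(=O)[C@:8]1(CO)[CH2:3][CH:9]=[CH:1][C@H:6](Cl)[CH2:4]1` is a six-membered ring. C8 ends up with four carbon neighbours. The saddle point is endo, with the diene s-cis.

What would one expect for the height? The forecaster reasoned that the ester group activates the dienophile. It thought that the chlorine helps the diene only weakly. It also expected two groups on one alkene carbon to make the reaction more sluggish. For the reaction energy, the forecaster reasoned that two pi bonds are traded for two sigma bonds. It expected a strongly negative value, trimmed slightly by the substituents packed into the product.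

I need a convention before any energy: the level is ωB97M-V/def2-TZVP//B3LYP-D3(BJ)/def2-SVP in the gas phase and the energies are given in electronic energy, unless something else is named; a barrier is counted from the separated molecules. In that convention the calculation finds a barrier in electronic energy above the separated molecules at ωB97M-V/def2-TZVP//B3LYP-D3(BJ)/def2-SVP in the gas phase that comes to 18.6 kcal/mol. On the height, the blind forecast of 20.0 kcal/mol for the barrier in electronic energy above the separated molecules at ωB97M-V/def2-TZVP//B3LYP-D3(BJ)/def2-SVP in the gas phase was 1.4 kcal/mol too high, which counts as a hit. The other side of the step has a reaction energy of -47.7 kcal/mol in electronic energy between the separate, relaxed molecules of the two sides at ωB97M-V/def2-TZVP//B3LYP-D3(BJ)/def2-SVP in the gas phase. The blind forecast of -38.0 kcal/mol for the reaction energy in electronic energy between the separate, relaxed molecules of the two sides at ωB97M-V/def2-TZVP//B3LYP-D3(BJ)/def2-SVP in the gas phase was 9.7 kcal/mol too high.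

Next I keep the geometries and change the level. I find that with the saddle point and the minima on both sides kept as optimised at B3LYP-D3(BJ)/def2-SVP, the barrier in electronic energy above the separated molecules in the gas phase comes to 10.3 kcal/mol at B3LYP-D3(BJ)/def2-SVP, 16.3 kcal/mol at B3LYP-D3(BJ)/def2-TZVP, 13.4 kcal/mol at M06-2X/6-31G(d), 13.8 kcal/mol at PBE0-D3(BJ)/def2-TZVP and 18.6 kcal/mol at ωB97M-V/def2-TZVP. Now each shift against the geometry's own level. With the same functional, going from B3LYP-D3(BJ)/def2-SVP to B3LYP-D3(BJ)/def2-TZVP//B3LYP-D3(BJ)/def2-SVP, in electronic energy in the gas phase, raises the barrier, counted from the separated molecules, by 6.0 kcal/mol. Next, going from B3LYP-D3(BJ)/def2-SVP to M06-2X/6-31G(d)//B3LYP-D3(BJ)/def2-SVP, in electronic energy in the gas phase, raises the barrier, counted from the separated molecules, by 3.1 kcal/mol. Then, going from B3LYP-D3(BJ)/def2-SVP to PBE0-D3(BJ)/def2-TZVP//B3LYP-D3(BJ)/def2-SVP, in electronic energy in the gas phase, raises the barrier, counted from the separated molecules, by 3.5 kcal/mol.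

The media come at the end. For toluene, going from the gas phase to a conductor-like polarizable continuum model of toluene at B3LYP-D3(BJ)/def2-SVP, in electronic energy, moves the barrier, counted from the separated molecules, by 0.1 kcal/mol, which counts as about the same. With the second toluene model, going from the gas phase to the SMD (solvation model based on density) continuum model of toluene at B3LYP-D3(BJ)/def2-SVP, in electronic energy, moves the barrier, counted from the separated molecules, by 0.1 kcal/mol, which counts as about the same. For acetonitrile, going from the gas phase to a conductor-like polarizable continuum model of acetonitrile at B3LYP-D3(BJ)/def2-SVP, in electronic energy, moves the barrier, counted from the separated molecules, by 0.1 kcal/mol, which counts as about the same. Finally, going from the gas phase to the SMD (solvation model based on density) continuum model of acetonitrile at B3LYP-D3(BJ)/def2-SVP, in electronic energy, moves the barrier, counted from the separated molecules, by 0.4 kcal/mol, which counts as about the same.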